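`C[c:11]1[n:9][n:3][cH:2][n:1][n:8]1.c1csc([C:6]#[CH:5])c1>>C[C@:11]12[N:9]=[N:3][C@H:2]([N:1]=[N:8]1)[C:6](c1cccs1)=[CH:5]2`

`C[c:11]1[n:9][n:3][cH:2][n:1][n:8]1.[CH:5]#[CH:6]>>C[C@@:11]12[N:9]=[N:3][C@@H:2]([N:1]=[N:8]1)[CH:6]=[CH:5]2`

One class holds both reactions shown: taken from left to right as drawn, either one is a Diels-Alder reaction of an azine with an alkyne.

One group separates the two structures: the 2-thienyl member carries a 2-thienyl ring on C6 of the alkyne, and the hydrogen member carries a hydrogen there. On the left-hand side of each reaction stand two molecules: a six-membered ring of four nitrogens and two carbons, and an alkyne. In the 2-thienyl member that alkyne has a hydrogen on C5; in the hydrogen member it has a hydrogen at each end. On the right-hand side of each stands one bicyclic molecule, with C11 and C2 as its bridgeheads, joined by three two-atom bridges. C11, which bears the methyl group, and C2 are the ring carbons that take new bonds: C11-C5 forms and C2-C6 forms. No bond is broken outright. Inside the old ring, C11-N8, C11-N9, N1-C2 and N3-C2 each drop to a single bond, while N8-N1 and N9-N3 each rise to a double bond. C5-C6, triple on the left, is double on the right. The 2-thienyl group sits on C6 on both sides, directly on an atom whose bonds change, and on the right-hand side it stands next to the bridgehead C2.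

One definition serves both members: right-hand side less left-hand side, taken between the separate, relaxed molecules of the two sides; reactants and products keep the structures optimised at B3LYP-D3(BJ)/def2-SVP, at whichever level their energy is computed; the four reaction energies are electronic energies, computed for the gas phase; lower means more negative or less positive, and a lower member is named only where the two differ by more than 1.0 kcal/mol. At B3LYP-D3(BJ)/def2-SVP, -40.4 kcal/mol is computed as the reaction energy of the 2-thienyl member, -41.8 kcal/mol as that of the hydrogen member, so that the hydrogen member lies 1.4 kcal/mol lower. At ωB97M-V/def2-TZVP the reaction energy of the 2-thienyl member is -40.0 kcal/mol and that of the hydrogen member -40.6 kcal/mol; the two differ by 0.6 kcal/mol: too close to call. The difference, the hydrogen member's reaction energy less the 2-thienyl member's, is what a formal exchange would cost or give: the hydrogen member's reaction forwards together with the 2-thienyl member's backwards. As the level changes, the 2-thienyl member's reaction energy shifts by +0.4 kcal/mol, the hydrogen member's by +1.2 kcal/mol; the difference reads -1.4 kcal/mol at B3LYP-D3(BJ)/def2-SVP and -0.6 kcal/mol at ωB97M-V/def2-TZVP and so changes by 0.8 kcal/mol. In this class, where 100 pairs of 84 reactions are counted, one reaction energy shifts by 1.0 kcal/mol and a pair's difference by 0.9 kcal/mol (median sizes); in eight pairs out of ten the difference changes by 1.2 kcal/mol at most; for the 82 pairs that can be ranked at B3LYP-D3(BJ)/def2-SVP, the ranking at ωB97M-V/def2-TZVP is the same in 71, reversed in none and too close to call in 11; the pairs counted for the class include this pair. Looking ahead to the next pair of this class, the difference at B3LYP-D3(BJ)/def2-SVP is kept as the estimate at ωB97M-V/def2-TZVP, with 1.2 kcal/mol either way covering eight cases out of ten; in 71 of the 82 ranked pairs the lower member stays the same; for a single reaction energy the median shift is 1.0 kcal/mol: above a difference's 0.9 kcal/mol, yet under twice that; the counts compare one setting with the other and give no verdict on either level. For this pair the rule is off by 0.8 kcal/mol, a miss within the 1.2 kcal/mol that covers eight pairs in ten; at B3LYP-D3(BJ)/def2-SVP the lower reaction energy belongs to the hydrogen member; at ωB97M-V/def2-TZVP the call is too close.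

How often such an estimate holds was counted on some computed cases of the class; for further cases it may hold less often.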